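The question is which bonds this step makes and loses, and what stands at its reacting atoms. In `[CH2:9]=[O+:8][O-:3].c1cc([CH:1]=[CH2:6])cs1>>c1cc([C@@H:1]2[CH2:9][O:8][O:3][CH2:6]2)cs1`, C1 bears a thiophene ring and one hydrogen, C6 is a terminal methylene carbon, C9 is a methylene carbon as well, and O3 is a terminal oxygen with a negative formal charge. The step drawn here, read from left to right, is a 1,3-dipolar cycloaddition of a carbonyl oxide to an alkene. The left side holds two molecules. The carbonyl oxide is a chain of three atoms: C9 is doubly bonded to O8, which carries the positive formal charge, and O8 is singly bonded to O3. The alkene is a vinyl group, C1 doubly bonded to C6, attached to the thiophene at a ring carbon one atom removed from sulfur. The right side holds one molecule: a saturated five-membered ring of two adjacent oxygen atoms and three carbons, with the thiophene ring on the middle carbon of the three. New on the product side are C9-C1 and O3-C6. C9-O8 drops to a single bond, and C1-C6 drops to a single bond. No pair of atoms bonded on the left comes apart on the right. C1, bonded on the right to C9, C6, the thiophene ring and hydrogen, is drawn with a stereo mark but is not a stereocentre, since only the labels tell its C9 and C6 branches apart. The geometries come from B3LYP-D3(BJ)/def2-SVP and stay the same at both levels; the comparison is of electronic energies in the gas phase; reaction energies are differences between the separate, relaxed molecules of the two sides. The reaction energy of this step is -64.3 kcal/mol at B3LYP-D3(BJ)/def2-SVP, -57.6 kcal/mol at B3LYP-D3(BJ)/def2-TZVP; the shift is +6.7 kcal/mol. In this class, with 241 steps counted, the same change of level shifts the reaction energy by +7.1 kcal/mol in the median, by +6.5 kcal/mol to +8.1 kcal/mol in eight of ten; among those counted, this step lies inside that span. Given a further step of the class, the class's rule gives that step's reaction energy at B3LYP-D3(BJ)/def2-TZVP as the one at B3LYP-D3(BJ)/def2-SVP plus 7.1 kcal/mol; 1.0 kcal/mol is the margin (how far that span reaches from its median); the margin tells how well the one level can stand in for the other in this class, not how accurate either is. On this step: -64.3 kcal/mol plus 7.1 kcal/mol gives -57.2 kcal/mol; the calculation at B3LYP-D3(BJ)/def2-TZVP has -57.6 kcal/mol, 0.4 kcal/mol away, inside the margin. This step's reaction energy is better taken from ωB97M-V/def2-TZVP, which on the same geometries gives -68.6 kcal/mol.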